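The phenyl member: `c1ccc([C:5]#[N+:1][CH2-:3])cc1.c1coc(C[C:7]#[CH:8])n1>>c1ccc([C:5]2=[N:1][CH2:3][CH:8]=[C:7]2Cc2ncco2)cc1`

The hydrogen member: `[CH:5]#[N+:1][CH2-:3].c1coc(C[C:7]#[CH:8])n1>>c1coc(C[C:7]2=[CH:8][CH2:3][N:1]=[CH:5]2)n1`

The pair shown is made of two reactions of a single class: each time, from left to right as drawn, a 1,3-dipolar cycloaddition of a nitrile ylide to an alkyne.

Same in both: the alkyne partner, with C8 at its open end carrying a hydrogen and C7 joined through a methylene link to the oxazole ring, at the ring carbon between oxygen and nitrogen. Same as well is the core of the ylide: C5 triple-bonded to N1, and N1 joined to the methylene end C3, with a formal plus on N1 and a formal minus on C3.

Left-hand side, each member: these two separate molecules. Right-hand side, each member: one molecule with a five-membered ring made of C5, N1, C3, C8 and C7, and no formal charges. Two bonds are new on the right in both members: C5-C7 and C3-C8. No bond is gone outright in the drawing. C7-C8 is triple on the left and double on the right, and the link between C5 and N1 is also triple on the left and double on the right.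

The one group that differs stands on C5: a phenyl ring in the phenyl member, a hydrogen atom in the hydrogen member. So it sits directly on an atom whose bonds change. On the left, that atom is the end of the triple bond to N1. On the right, it is a ring carbon carrying the new bond C5-C7 and the double bond to N1.

The structures of reactants and products were optimised once, at B3LYP-D3(BJ)/def2-SVP, and their harmonic frequencies come from that level too; two reaction energies within 1.0 kcal/mol of each other are too close to call; otherwise the more negative one is named as the lower; the four reaction energies are computed at B3LYP-D3(BJ)/def2-SVP for the gas phase; for both members the reaction energy is taken between the separate, relaxed molecules of the two sides, right-hand side less left-hand side; the conditions behind a free energy are an ideal gas at 1 atm for each molecule, and 298.15 K; two molecules end as one in both reactions: translation and rotation are given up for vibration, a loss of entropy that the free energy counts and the electronic energy does not.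

In electronic energy, -94.1 kcal/mol is computed as the reaction energy of the phenyl member, -94.0 kcal/mol as that of the hydrogen member: a difference of 0.1 kcal/mol, too close to call.

The reaction energies in free energy are -73.9 kcal/mol (the phenyl member) and -75.3 kcal/mol (the hydrogen member): the hydrogen member is lower in reaction energy by 1.4 kcal/mol.

The hydrogen member's reaction energy less the phenyl member's equals the energy of an exchange on paper, in which the hydrogen member's reaction runs forwards and the phenyl member's backwards.

The step from electronic energy to free energy changes the reaction energy of the phenyl member by +20.2 kcal/mol and that of the hydrogen member by +18.7 kcal/mol; the difference between the two changes by 1.5 kcal/mol, from +0.1 kcal/mol to -1.4 kcal/mol.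

For this class the count runs over 330 pairs, which draw on 305 reactions: the median sizes are 19.2 kcal/mol for the shift of a reaction energy and 0.4 kcal/mol for the change of a difference; in eight pairs out of ten the change stays at 0.8 kcal/mol or less; 193 pairs can be ranked in electronic energy, and in free energy the ranking is unchanged in 169, reversed in none and lost, as too close, in 24; this pair was itself counted for the class.

Looking ahead to the next pair of this class, the difference in free energy can be put equal to the one in electronic energy, a rule that is off by 0.8 kcal/mol or less eight times out of ten; of the 193 ranked pairs the ranking survives in 169; one reaction energy alone shifts by 19.2 kcal/mol in the median, at least double the 0.4 kcal/mol of a difference; whether the harmonic treatment is right in itself, these counts do not say.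

The rule, applied to this pair, misses by 1.5 kcal/mol, outside the 0.8 kcal/mol allowed; the call is too close in electronic energy; in free energy the lower reaction energy belongs to the hydrogen member.

How often such an estimate holds was counted on some computed cases of the class; for further cases it may hold less often.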